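The bonds to be made and broken are read from the labels of the reaction `O=c1o[cH:2][cH:1][cH:7][cH:9]1.O=[N+]([O-])c1ccc([C:6]#[CH:8])cc1>>O=C1O[C@@H:2]2[CH:1]=[CH:7][C@H:9]1[CH:8]=[C:6]2c1ccc([N+](=O)[O-])cc1`. The step drawn here, read from left to right, is a Diels-Alder reaction of a 2-pyrone with an alkyne.

The bonds C9-C8 and C2-C6 have to be made, both as new carbon-carbon single bonds, and no bond breaks. The pyrone `O=c1[cH:9][cH:7][cH:1][cH:2]o1` is a six-membered ring of the ring oxygen, the carbonyl carbon and four carbons labelled in sequence C2, C1, C7 and C9. C2 is bonded to the ring oxygen, C9 to the carbonyl carbon, and each of the four labelled carbons bears one hydrogen. As drawn, the ring has carbon-carbon double bonds at C1-C2 and C9-C7, joined through the single bond C7-C1. The alkyne `[CH:8]#[C:6]c1ccc([N+](=O)[O-])cc1` is a benzene ring with a nitro group para to the ethynyl group. Its triple bond is C8-C6: C6 bears the benzene ring and C8 bears a hydrogen. The hydrogen-bearing alkyne carbon C8 bonds to C9, and the aryl-bearing alkyne carbon C6 bonds to C2, the carbon next to the ring oxygen. In the same step, C1-C2 drops to a single bond, C9-C7 drops to a single bond, C7-C1 rises to a double bond, and C8-C6 drops to a double bond. The link through the ring oxygen and the carbonyl carbon stays intact, as does the nitro group.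

The product `O=C1O[C@@H:2]2[CH:1]=[CH:7][C@H:9]1[CH:8]=[C:6]2c1ccc([N+](=O)[O-])cc1` has a new six-membered carbon ring, C2, C1, C7, C9, C8 and C6, and the lactone link spans C2 and C9, which gives a bicycle with three two-atom bridges. C2 now bears a hydrogen, the ring oxygen, C1 and C6; C9 bears a hydrogen, the carbonyl carbon, C7 and C8.

Both barriers count from the separated molecules, at B3LYP-D3(BJ)/def2-SVP, with geometries and harmonic frequencies of that level, as ideal gases at 298.15 K and 1 atm each; in this class two molecules meet at the saddle point. The Gibbs free energy of activation is the electronic barrier plus the changes in zero-point energy and thermal enthalpy, plus the entropy term, which is minus the temperature times the change in entropy. This reaction's barrier: 18.7 kcal/mol in electronic energy, 31.3 kcal/mol in free energy; the correction is +12.6 kcal/mol. By itself the entropy term is +12.4 kcal/mol: two molecules that moved freely are one unit at the saddle point, and that motion is now vibration. Over 157 counted reactions of the class: a median of +13.5 kcal/mol, +12.4 kcal/mol to +14.8 kcal/mol for four in five; here it lies inside that range. Adding 13.5 kcal/mol to the electronic barrier of each of these reactions gave the one in free energy to within 1.3 kcal/mol in at least four cases in five: the margin to keep. Here: 18.7 kcal/mol plus 13.5 kcal/mol makes 32.2 kcal/mol, against 31.3 kcal/mol computed: 0.9 kcal/mol apart, inside the margin.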